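The bonds that have to be made and those that change in order carry the atom labels of the reaction as drawn: `CC(=O)OC[C:1](COC(C)=O)=[C:4]=O.FC(F)(F)[C:5]#[CH:9]>>CC(=O)OC[C:1]1(COC(C)=O)[C:4](=O)[CH:9]=[C:5]1C(F)(F)F`. The step drawn here, read from left to right, is a [2+2] cycloaddition of a ketene with an alkyne to a cyclobutenone. Two bonds form, C1-C5 and C4-C9, and each joins a carbon of the ketene to a carbon of the alkyne. In the ketene `CC(=O)OC[C:1](=[C:4]=O)COC(C)=O`, C1 is double-bonded to C4, and C4 is double-bonded to the oxygen atom. C1 also carries two identical arms, each a methylene group bound to the alcohol oxygen of an acetate ester. C4 carries no substituent beyond C1 and that oxygen. The alkyne `[CH:9]#[C:5]C(F)(F)F` is terminal: C9 bears a hydrogen atom, and C5 bears the trifluoromethyl group. C1-C5 joins the carbon with the two ester arms to the carbon with the trifluoromethyl group, and C4-C9 joins the carbon with the oxygen to the carbon with the hydrogen atom. C1-C4 drops to a single bond, and C4 is a ketone carbonyl carbon in the product `CC(=O)OC[C:1]1(COC(C)=O)[C:4](=O)[CH:9]=[C:5]1C(F)(F)F`. The triple bond C9-C5 of the alkyne is a double bond in that product. C1, C4, C9 and C5 make up its four-membered ring. The geometries are those optimised in the gas phase, and a solvent model enters by single-point energies on them; a barrier is counted from the separated molecules; barriers are told in electronic energy, at B3LYP-D3(BJ)/def2-SVP. For this step a barrier of 22.8 kcal/mol in the gas phase stands beside one of 24.3 kcal/mol in a conductor-like polarizable continuum model of acetonitrile, and the shift is +1.5 kcal/mol. With 80 steps of this class counted, eight of ten shifts lie from -3.2 kcal/mol to -0.4 kcal/mol, around a median of -1.7 kcal/mol; this step belongs to those counted and lies above that span. If a further step of this class is in question, the barrier in the gas phase less 1.7 kcal/mol serves as the estimate of the one in the conductor-like model of acetonitrile, the margin being 1.5 kcal/mol (so far does the span reach from its median); the margin is on the shift alone, not on how true the continuum model is; with 1.5 kcal/mol of margin on 1.7 kcal/mol, eight cases of ten share the sign of the shift, while its size runs from -3.2 kcal/mol to -0.4 kcal/mol. With this step's own numbers the rule reads 22.8 kcal/mol less 1.7 kcal/mol, or 21.1 kcal/mol; the calculation in the conductor-like model of acetonitrile gives 24.3 kcal/mol, a distance of 3.2 kcal/mol, outside the margin; had nothing been taken off, only 1.5 kcal/mol would lie between the two: this step is served better without the rule. On the same geometries the more reliable ωB97M-V/def2-TZVP gives this step a gas-phase barrier of 32.8 kcal/mol.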